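`CC[N+:3](=[CH2:1])[O-:2].O=[N+]([O-])[C:9]1=[CH:6]CCC1`

The ring of five atoms in which the bonds change runs C1, N3, O2, C9, C6 and back to C1, in the reaction `CC[N+:3](=[CH2:1])[O-:2].O=[N+]([O-])[C:9]1=[CH:6]CCC1>>CC[N:3]1[CH2:1][C@H:6]2CCC[C@@:9]2([N+](=O)[O-])[O:2]1`. The step drawn here, read from left to right, is a 1,3-dipolar cycloaddition of a nitrone to an alkene. The group on the reacting carbon of the ring sits under the dipole's middle atom, and the ring that holds the reacting double bond points away from that atom.

The drawn structures say which bonds are at stake. Two bonds form, C1-C6 and O2-C9. C1-N3 drops to a single bond, and C6-C9 drops to a single bond as well. The product carries the nitro group on C9, the carbon that also bears O2, and the five-membered carbon ring shares C6 and C9 with the new ring. One saddle point stands between the two sides, and its barrier can be quoted as several numbers. How high is that barrier, and in which kind of energy? From where is it counted: from the two separated molecules, or from the complex they form?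

What follows is electronic energy at ωB97M-V/def2-TZVP on geometries from B3LYP-D3(BJ)/def2-SVP in the gas phase, with each barrier counted from the separated molecules, wherever nothing else is named. On that footing the step has a 6.1 kcal/mol barrier in electronic energy above the separated molecules at ωB97M-V/def2-TZVP//B3LYP-D3(BJ)/def2-SVP in the gas phase.

Now the kinds of energy, one at a time, starting from this bare electronic value. Zero-point energy comes in next, and the step then has a 7.7 kcal/mol barrier in electronic energy with zero-point energy above the separated molecules at ωB97M-V/def2-TZVP//B3LYP-D3(BJ)/def2-SVP in the gas phase. Going from electronic energy to electronic energy with zero-point energy at B3LYP-D3(BJ)/def2-SVP in the gas phase raises the barrier, counted from the separated molecules, by 1.6 kcal/mol.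

The enthalpy of activation is the difference in enthalpy between the saddle point and the starting molecules, the heat taken up at constant pressure in reaching that point. In enthalpy the step shows a 7.1 kcal/mol barrier in enthalpy above the separated molecules at ωB97M-V/def2-TZVP//B3LYP-D3(BJ)/def2-SVP in the gas phase. Going from electronic energy to enthalpy at B3LYP-D3(BJ)/def2-SVP in the gas phase moves the barrier, counted from the separated molecules, by 1.0 kcal/mol: the two values count as about the same.

Free energy comes next, and the calculation reports a 20.7 kcal/mol barrier in free energy (harmonic, 1 atm) above the separated molecules at ωB97M-V/def2-TZVP//B3LYP-D3(BJ)/def2-SVP in the gas phase. Going from electronic energy to free energy (harmonic, 1 atm) at B3LYP-D3(BJ)/def2-SVP in the gas phase raises the barrier, counted from the separated molecules, by 14.6 kcal/mol. Treating the low modes after Grimme gives a 21.4 kcal/mol barrier in free energy (low modes after Grimme, 1 atm) above the separated molecules at ωB97M-V/def2-TZVP//B3LYP-D3(BJ)/def2-SVP in the gas phase. A change of standard state gives an 18.8 kcal/mol barrier in free energy (harmonic, 1 M) above the separated molecules at ωB97M-V/def2-TZVP//B3LYP-D3(BJ)/def2-SVP in the gas phase with harmonic modes and a 19.5 kcal/mol barrier in free energy (low modes after Grimme, 1 M) above the separated molecules at ωB97M-V/def2-TZVP//B3LYP-D3(BJ)/def2-SVP in the gas phase with the Grimme treatment.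

These barriers all count from the separated molecules. What of the other zero? The two partners also form a complex at the reactant end of the path, and from that minimum the step has a 14.7 kcal/mol barrier in electronic energy above the complex of the two partners at ωB97M-V/def2-TZVP//B3LYP-D3(BJ)/def2-SVP in the gas phase. In enthalpy the same saddle point stands at a 14.2 kcal/mol barrier in enthalpy above the complex of the two partners at ωB97M-V/def2-TZVP//B3LYP-D3(BJ)/def2-SVP in the gas phase. In free energy the complex faces a 17.2 kcal/mol barrier in free energy (harmonic, 1 atm) above the complex of the two partners at ωB97M-V/def2-TZVP//B3LYP-D3(BJ)/def2-SVP in the gas phase. Counted from the complex of the two partners the barrier in electronic energy at B3LYP-D3(BJ)/def2-SVP in the gas phase is 11.7 kcal/mol higher than counted from the separated molecules. One caution: in a basis of this size each partner borrows the other's basis functions once the two are close, which lowers the complex and the transition state by a few kcal/mol against the separated molecules (basis-set superposition).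

Where does the step lead? The step shows a -25.9 kcal/mol reaction energy in electronic energy between the minima at the two ends of the path at B3LYP-D3(BJ)/def2-SVP in the gas phase. It also shows a -32.8 kcal/mol reaction energy in electronic energy between the minima at the two ends of the path at ωB97M-V/def2-TZVP//B3LYP-D3(BJ)/def2-SVP in the gas phase.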